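`N#Cc1cccc([C@@H:5]([F:4])[CH2:6][SiH3:7])c1`

Question: which bonds does this step make and break, between which labelled atoms, and what stands on each side of it? As drawn, the reacting carbon C5 carries F4 and a benzene ring, and its neighbour C6 is a methylene carbon that carries the silyl group with Si7: `N#Cc1cccc([C@@H:5]([F:4])[CH2:6][SiH3:7])c1>>N#Cc1cccc([CH:5]=[CH2:6])c1.[F:4][SiH3:7]`. The ring bears a cyano group meta to the ring carbon that holds C5. As drawn, from left to right, this step is a four-centre beta-elimination of a 2-substituted ethylsilane. The reactant side is one molecule, `N#Cc1cccc([C@@H:5]([F:4])[CH2:6][SiH3:7])c1`, in which a chain of two carbons, C5 and C6, links the ring to Si7. C5 is drawn as a stereocentre with one defined configuration. The product side holds two molecules. One is the styrene `[CH2:6]=[CH:5]c1cccc(C#N)c1`, and the other is fluorosilane, `[F:4][SiH3:7]`, with Si7 bearing F4 and three hydrogens. One bond is new on the product side, Si7-F4. Two bonds are gone, Si7-C6 and C5-F4. C6-C5, a single bond in the reactant, rises to a double bond in the styrene. C6 is the methylene end of that double bond, and C5 is the end attached to the ring. C5 is no stereocentre on the product side. Every species is drawn as a neutral molecule. Each reaction energy is the difference between the separate, relaxed molecules of the two sides: what the product side has, less what the reactant side has; throughout this class one molecule becomes two; the geometries, the harmonic frequencies and the energies all come from one level, B3LYP-D3(BJ)/def2-SVP in the gas phase. A correction of -2.2 kcal/mol leads from this step's reaction energy of -9.6 kcal/mol in electronic energy to -11.8 kcal/mol with zero-point energy. Zero-point energy is what vibrations hold even at absolute zero; where one molecule splits, some of its vibrations turn into translation and rotation of the two parts, which takes from the product side's zero-point energy. Leaving the class aside and counting all 8,144 computed steps in which one molecule becomes two, none larger than 24 non-hydrogen atoms, the middle one of the corrections is -3.8 kcal/mol; four in five stay between -5.0 kcal/mol and -2.4 kcal/mol; where no class is known, take 3.8 kcal/mol off the electronic reaction energy and keep a margin of 1.4 kcal/mol. Among 158 counted steps of this class the median correction is -2.2 kcal/mol; -3.1 kcal/mol to -1.8 kcal/mol holds four in five; this step's own correction lies inside that range. To estimate the reaction energy with zero-point energy of a further step of this class, take 2.2 kcal/mol off its electronic reaction energy and allow 0.9 kcal/mol (how far that range reaches from its median); both margins are on the correction between the two kinds of energy, neither on the level's own error. On this step, by the count of molecules alone, -9.6 kcal/mol less 3.8 kcal/mol gives -13.4 kcal/mol, 1.6 kcal/mol from the computed -11.8 kcal/mol: outside the count's margin of 1.4 kcal/mol. With the class's median, -9.6 kcal/mol less 2.2 kcal/mol, the estimate for this step, -11.8 kcal/mol, meets the computed value to the tenth; on this step the class's rule is the closer of the two.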